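Look at the two molecules as drawn, and begin with what sits on the reacting atoms. One of them is the ylide `C=C/[CH:8]=[N+:7](/C)[CH2-:3]`. C8 carries a vinyl group, N7 carries a methyl group and the formal plus charge, and C3 is a bare methylene end with the formal minus charge. The other is the alkyne `C[C:5]#[C:4]CO`, with a methyl group on C5 and a hydroxymethyl group on C4. You can see at once that N7 links C3 and C8, and that each of these two ends must find one alkyne carbon. The ring that closes has five atoms.

Which alkyne carbon goes to which end? That is the fork. On path 2, C8-C4 and C3-C5 form: `C=C/[CH:8]=[N+:7](/C)[CH2-:3].C[C:5]#[C:4]CO>>C=C[C@@H:8]1[N:7](C)[CH2:3][C:5](C)=[C:4]1CO`. On path 1, C8-C5 and C3-C4 form: `C=C/[CH:8]=[N+:7](/C)[CH2-:3].C[C:5]#[C:4]CO>>C=C[C@@H:8]1[N:7](C)[CH2:3][C:4](CO)=[C:5]1C`. On either path, C8-N7 drops to a single bond and the triple bond C4-C5 ends up as a double bond. Compare the two rings. Path 2 places the hydroxymethyl group on the ring carbon next to C8, and path 1 places the methyl group there.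

What would one expect from the structures alone? The forecaster reasoned that the vinyl group would spread the negative charge of the ylide over extra carbons. It reasoned that C3 would stay the stronger nucleophilic end, with the larger orbital coefficient. The forecaster argued that the hydroxymethyl group would leave C4 electron-poor and the better partner for C3. The forecaster thought that C5 would be electron-rich, and that it would pair with the delocalised C8. The forecaster judged that this pairing belonged to path 1. Path 2 was expected to bring the vinyl and hydroxymethyl groups together across C8-C4 with some repulsion as the cost. The forecaster expected that path 1 would have the lower barrier.

For the energies, unless something else is named, barriers are counted from the separated molecules and given in electronic energy, in the gas phase, at ωB97M-V/def2-TZVP//B3LYP-D3(BJ)/def2-SVP. The blind forecast that path 1 would have the lower barrier does not hold: the barrier in electronic energy above the separated molecules at ωB97M-V/def2-TZVP//B3LYP-D3(BJ)/def2-SVP in the gas phase on path 1, 1.1 kcal/mol, and that on path 2, 1.4 kcal/mol, are about the same.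

How far have the new bonds come at each saddle point? The bond orders are of Wiberg's kind, in the IAO basis, at B3LYP-D3(BJ)/def2-SVP. Take the pair that path 2 forms. C8-C4 has made 16% of its change in bond order at the transition state of path 2, and C3-C5 has made 25% of its change in bond order. The pair that path 1 forms comes next. C8-C5 has made 17% of its change in bond order at the transition state of path 1, and C3-C4 has made 26% of its change in bond order. Where does that place the saddle points along the way from the molecules to the ring? The transition state is early in both paths. And when you set the two side by side? The two paths are about the same in the mean share of their change in bond order that the two forming bonds have made and the synchronicity, all at the transition state.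

Now go to the far end of each path, the ring product. The reaction energy in electronic energy between the separate, relaxed molecules of the two sides at ωB97M-V/def2-TZVP//B3LYP-D3(BJ)/def2-SVP in the gas phase on path 1, -82.3 kcal/mol, and that on path 2, -82.4 kcal/mol, are about the same.

What happens when you recount the barriers with the method that gave the geometries? The barrier in electronic energy above the separated molecules at B3LYP-D3(BJ)/def2-SVP in the gas phase on path 1, -1.4 kcal/mol, and that on path 2, -0.7 kcal/mol, are about the same.

Now the gap itself: the barrier in electronic energy above the separated molecules at ωB97M-V/def2-TZVP//B3LYP-D3(BJ)/def2-SVP in the gas phase of path 2 and that of path 1 lie 0.3 kcal/mol apart, which counts as about the same. Which path, then, can you name? Path 1 and path 2 lie too close to name a winner.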